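Notes to self on the four-ring closure between `[O:2]=[C:3](O)O` and `N/[CH:4]=[N:8]/N`, giving `N[C@H]1N(N)OC1(O)O`.

What the drawings show. In the acid partner, C3 carries two hydroxyl groups and is doubly bonded to O2. In the other partner, C4 carries one hydrogen and an amino group and is doubly bonded to N8. N8 bears an amino group of its own. The labelled reaction is `O[C:3](O)=[O:2].N/[N:8]=[CH:4]/N>>N[N:8]1[O:2][C:3](O)(O)[C@H:4]1N`. C3-C4 forms and O2-N8 forms. C4-N8 drops to a single bond, and C3-O2 drops to a single bond. The product ring as drawn has four members: N8, O2, C3 and C4.

What one would expect from the structures alone. The forecaster reasoned that a thermal four-centre addition of two double bonds is orbitally disfavoured, so that the closure should lean on polar character. The forecaster mistakenly pictured C4 as a carbon nucleophile fed by its nitrogen neighbours, which in fact leave this amidine-type carbon electron-poor, and it thought C3 the only strongly electrophilic centre. The forecaster concluded that C4 would attack C3 and that O2-N8 would close only afterwards. It reasoned that the path would pass a single transition state but would show two stages. The forecaster argued that the barrier should be pushed up by the disfavoured closure, by the two hydroxyl groups on the carbonyl carbon, by the weak nitrogen-oxygen bond of the product and by an unsolvated charge-separated stage. The forecaster thought that much of C3-C4 would have to be made while the ring stayed open, so that the transition state should be central.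

Now the calculation, walked from the reactant end. Conventions to remember: barriers are counted from the complex of the two partners; unless something else is named they are given in electronic energy, in the gas phase, at B3LYP-D3(BJ)/def2-SVP. Also, by bond order is meant the Wiberg bond order in the IAO basis, by charge the IAO charge.

Look at the two gaps that have to close, carbon to carbon and oxygen to nitrogen: at 2% of the stretch of the path in which the bonds change the electronic energy at B3LYP-D3(BJ)/def2-SVP in the gas phase is 35.6 kcal/mol above the complex of the two partners, with C3-C4 at 2.33 Å (bond order 0.08), O2-N8 at 2.65 Å (0.02).

Where is the top? For the position on the path, the transition state lies at 53% of the stretch of the path in which the bonds change. The climb to it amounts to a barrier in electronic energy above the complex of the two partners at B3LYP-D3(BJ)/def2-SVP in the gas phase that comes to 81.0 kcal/mol. A single point on the same geometry yields a barrier in electronic energy above the complex of the two partners at ωB97M-V/def2-TZVP//B3LYP-D3(BJ)/def2-SVP in the gas phase that comes to 75.3 kcal/mol. On the height, the blind forecast of 38.0 kcal/mol for the barrier in electronic energy above the complex of the two partners at B3LYP-D3(BJ)/def2-SVP in the gas phase was 43.0 kcal/mol too low.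

Past the top, the thing to watch is the oxygen-nitrogen contact, set beside the carbon-carbon bond: at 74% of the stretch of the path in which the bonds change the electronic energy at B3LYP-D3(BJ)/def2-SVP in the gas phase is 74.0 kcal/mol above the complex of the two partners, with C3-C4 at 1.53 Å (bond order 0.89), O2-N8 at 2.04 Å (0.46).

Which bond goes when? C3-C4 is half changed at 34% of the stretch of the path in which the bonds change, and O2-N8 is half changed at 68% of that stretch. Concerning the sequence, the blind forecast that C3-C4 would change before O2-N8 along the path holds: along the path O2-N8 lags behind C3-C4. The forecast that the path would run in two stages does not hold: along the path the bonds change in one stage. As to where the saddle point sits, the forecast that the transition state would be central holds: judged by how far the bond changes have come, the transition state is central.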